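`C[C:1]1(C)[CH:7]=[CH:6][C:5](c2cccnc2)=[CH:2][S:9]1>>C[C:1](C)=[CH:7]/[CH:6]=[C:5](/c1cccnc1)[CH:2]=[S:9]`

`CC[C:5]1=[CH:2][S:9][C:1](C)(C)[CH:7]=[CH:6]1>>CC/[C:5]([CH:2]=[S:9])=[CH:6]/[CH:7]=[C:1](C)C`

Read from left to right, both reactions drawn here are of one class: each is a six-electron ring opening of a 2H-thiopyran, in which the bond from sulfur to the saturated ring carbon breaks, to an open-chain thiocarbonyl compound with a cis middle double bond.

The single change between the two structures is the group on C5: a 3-pyridyl group in the 3-pyridyl member, an ethyl group in the ethyl member. Each reactant is a thiopyran, a six-membered ring of five carbons and one sulfur. Its saturated carbon, C1, carries two methyl groups and is bonded to S9 and C7. The ring holds the double bonds C7-C6 and C5-C2, and C2 is joined to S9. In both members S9-C1 breaks, and no bond forms between atoms that were unbonded in the reactant. C5-C2 and C7-C6 each drop to a single bond, while S9-C2, C1-C7 and C6-C5 each rise to a double bond. C5 belongs to neither end of the breaking bond and stands next to neither end: C2 separates it from S9, and C6 and C7 separate it from C1. Both ring bonds of C5 are among those redrawn. Each product is an open chain, with S9 and C2 as the thiocarbonyl end and C1 with its two methyl groups as the other end; C5 bears its group and is joined to C2 and to C6.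

A barrier means, for both members, the height above the reactant at its lowest located minimum; no structure is optimised anew for either level: the geometries are those of B3LYP-D3(BJ)/def2-SVP; two barriers that lie 1.0 kcal/mol or less apart count as too close to call; all barriers here are electronic energies in the gas phase.

The 3-pyridyl member comes to a barrier of 30.5 kcal/mol at M06-2X/def2-TZVP, the ethyl member to one of 31.4 kcal/mol; with 0.9 kcal/mol between the two, the barriers are too close to call.

At ωB97M-V/def2-TZVP one finds a barrier of 31.8 kcal/mol for the 3-pyridyl member and of 32.9 kcal/mol for the ethyl member, a gap of 1.1 kcal/mol with the 3-pyridyl member as the lower.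

Between M06-2X/def2-TZVP and ωB97M-V/def2-TZVP the two barriers move by +1.3 kcal/mol (the 3-pyridyl member) and +1.5 kcal/mol (the ethyl member); the gap between the two, counted as the ethyl member's barrier less the 3-pyridyl member's, changes from +0.9 kcal/mol to +1.1 kcal/mol, by 0.2 kcal/mol.

With 263 pairs of 242 reactions of this class counted, the sizes of the moves have these medians: 1.2 kcal/mol for a barrier, 0.2 kcal/mol for a gap; for eight of ten gaps the move is 0.4 kcal/mol or less; of the 154 pairs whose gap is called at M06-2X/def2-TZVP, the order is kept at ωB97M-V/def2-TZVP by 148, turned round by none and too close to call for 6; this pair is among those counted.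

With a further pair of the class in view, the gap at ωB97M-V/def2-TZVP is estimated as the gap at M06-2X/def2-TZVP, plus or minus 0.4 kcal/mol in eight cases of ten; a barrier by itself moves by 1.2 kcal/mol in the median, at least twice as far as a gap (0.2 kcal/mol); the 0.4 kcal/mol comes from the spread of the gaps' moves and holds nothing of the error of either level.

Worked on this pair: a move of 0.2 kcal/mol, within the 0.4 kcal/mol that eight of ten keep; the order of the two is too close to call at M06-2X/def2-TZVP and called at ωB97M-V/def2-TZVP, with the 3-pyridyl member the lower.

How often such an estimate holds was counted on some computed cases of the class; for further cases it may hold less often.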